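What can be read off the drawing before any energy is asked for? In `CC(=O)/[CH:8]=[N+:6](/C)[O-:9]` the carbon C8 carries an acetyl group and a hydrogen, N6 carries a methyl group and a formal positive charge, and O9 carries the formal negative charge. In `N#CC[CH:4]=[CH2:7]` the end C7 is an unsubstituted methylene, and C4 bears a cyanomethyl group. In the step C8-C7 forms and O9-C4 forms, so a ring closes, as drawn in `CC(=O)[C@H]1C[C@@H](CC#N)ON1C`. At the saddle point the reacting atoms make a ring of five atoms, in the exo shape, with the acetyl carbonyl group s-trans to the C8-N6 double bond.

How high should the climb be? The forecaster reasoned that the acetyl group makes the dipole poor in electrons. It thought that the cyanomethyl group leaves the alkene essentially unactivated. Neither partner was expected to be strongly polarised toward the other, so the forecaster expected a barrier in the usual range for additions of this type to simple alkenes. It reasoned further that the exo and s-trans arrangement should make this path the lowest or close to it. For the reaction energy the forecaster argued that two pi bonds would turn into two sigma bonds, and it thought that the lost conjugation of the acetyl group would trim the release slightly.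

A number means nothing until its convention is fixed: unless something else is named, an energy here is an electronic energy at ωB97M-V/def2-TZVP on geometries from B3LYP-D3(BJ)/def2-SVP in the gas phase, and a barrier is counted from the separated molecules. For this saddle point the calculation finds a barrier of 12.2 kcal/mol in electronic energy above the separated molecules at ωB97M-V/def2-TZVP//B3LYP-D3(BJ)/def2-SVP in the gas phase. On the height of the climb, the blind forecast of 14.0 kcal/mol for the barrier in electronic energy above the separated molecules at ωB97M-V/def2-TZVP//B3LYP-D3(BJ)/def2-SVP in the gas phase lies 1.8 kcal/mol over the calculated value and counts as a hit. The blind forecast of -24.0 kcal/mol for the reaction energy in electronic energy between the separate, relaxed molecules of the two sides at ωB97M-V/def2-TZVP//B3LYP-D3(BJ)/def2-SVP in the gas phase lies 12.3 kcal/mol over the calculated value.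

What else must be known before the barrier is quoted? Zero-point energy is the vibrational energy that a molecule keeps even in its lowest vibrational state. With that term included, going from electronic energy to electronic energy with zero-point energy at B3LYP-D3(BJ)/def2-SVP in the gas phase raises the barrier, counted from the separated molecules, by 1.2 kcal/mol. Next comes the thermal step: going from electronic energy to enthalpy at B3LYP-D3(BJ)/def2-SVP in the gas phase moves the barrier, counted from the separated molecules, by 0.6 kcal/mol, which counts as about the same. The free energy is a separate question, and here going from electronic energy to free energy (harmonic, 1 atm) at B3LYP-D3(BJ)/def2-SVP in the gas phase raises the barrier, counted from the separated molecules, by 13.8 kcal/mol. Which treatment of the low modes is used also has to be named, and going from electronic energy to free energy (low modes after Grimme, 1 atm) at B3LYP-D3(BJ)/def2-SVP in the gas phase raises the barrier, counted from the separated molecules, by 14.6 kcal/mol. What remains is the standard state, and with that changed as well the same saddle point has a barrier of 24.9 kcal/mol in free energy (low modes after Grimme, 1 M) above the separated molecules at ωB97M-V/def2-TZVP//B3LYP-D3(BJ)/def2-SVP in the gas phase.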